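Look first at what sits on the reacting atoms in `N[c:3]1o[n:5][cH:2][cH:1]1`. You have a five-membered ring. C3 carries the amino group and is bonded to the ring oxygen; N5 is bonded to that same oxygen on its other side. C1 and C2, each with one hydrogen, make up the rest of the ring, C1 next to C3 and C2 next to N5.

What has to happen to reach `N[C:3]12O[N:5]1[CH:2]=[CH:1]2`? One new bond, C3-N5, forms across the ring. As drawn, nothing breaks. The new bond cuts the ring into a three-membered ring of C3, the oxygen and N5, and a four-membered ring of C3, C1, C2 and N5, with the two sharing the new edge. As drawn, C2-C1 rises to a double bond, while C3-C1 and N5-C2 drop to single bonds.

What would you say with only these drawings in hand? The forecaster reasoned that the reactant gives up the delocalisation of its ring and that the product pays for two small rings at once. It thought the amino group and the oxygen on C3 could help the changing carbon only a little. The forecaster therefore expected a steep climb to a product lying above the reactant, with a barrier to suit a closure of this kind. It argued that a transition state on such a climb should look like the product, with the ring atoms already close, and that this would make it late. The forecaster reasoned that only one bond forms and no separate breaking event comes after it, so the path should be one continuous climb and descent.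

Now walk the path. Two conventions for what comes next: energies are given in electronic energy at B3LYP-D3(BJ)/def2-SVP in the gas phase, unless something else is named, and a barrier is counted from the minimum at the reactant end of the path, and bond orders are Wiberg bond orders in the IAO basis.

Keep your eye on the distance across the ring. Where is the top? The transition state comes at 41% of the stretch of the path in which the bonds change. At that place, 41% into the stretch of the path in which the bonds change, the electronic energy at B3LYP-D3(BJ)/def2-SVP in the gas phase stands at 82.6 kcal/mol above the minimum at the reactant end of the path; C3-N5 is 1.79 Å long (bond order 0.45). On the location of this saddle point, the blind forecast that the transition state would be late does not hold: judged by how far the bond changes have come, the transition state is central.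

Move on toward the product end and watch the same contact again: 72% into the stretch of the path in which the bonds change, the electronic energy at B3LYP-D3(BJ)/def2-SVP in the gas phase stands at 79.7 kcal/mol above the minimum at the reactant end of the path; C3-N5 is 1.64 Å long (bond order 0.68). Does anything interrupt the way there? The blind forecast that the path would run in one stage holds: the path runs in one stage.

How high is the pass, then? For this ring closure the calculation finds an 82.6 kcal/mol barrier in electronic energy above the minimum at the reactant end of the path at B3LYP-D3(BJ)/def2-SVP in the gas phase. A second treatment on the same geometries yields a 79.0 kcal/mol barrier in electronic energy above the minimum at the reactant end of the path at ωB97M-V/def2-TZVP//B3LYP-D3(BJ)/def2-SVP in the gas phase. As for the height, the blind forecast of 60.0 kcal/mol for the barrier in electronic energy above the minimum at the reactant end of the path at B3LYP-D3(BJ)/def2-SVP in the gas phase was 22.6 kcal/mol too low.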